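In `Cc1c[c:7]([N:4]=[N+:5]=[N-:9])[n:8]cn1>>Cc1c[c:7]2[n:4][n:5][n:9][n:8]2cn1`, an azide group sits on C7 of a pyrimidine ring, and C7 is bonded directly to the ring nitrogen N8. The other ring neighbour of C7 is a carbon bearing hydrogen, and the methyl group stands one carbon further on. The azide chain runs from C7 through N4 and N5 to the terminal atom N9, with a formal positive charge on N5 and a formal negative charge on N9. The product `Cc1c[c:7]2[n:4][n:5][n:9][n:8]2cn1` has a five-membered ring of four nitrogens and one carbon, fused to the six-membered ring. N8-N9 forms and closes that ring, and no bond breaks. C7-N4 gains double-bond character. As drawn, from left to right, this step is an azide-tetrazole ring closure.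

The forecaster reasoned that the linear azide would have to bend at N5 and that this bending would cost energy. It reasoned that the lone pair of N8 would have to reach N9 while the pi system of the ring was partly disrupted and then rebuilt. The forecaster thought that the electron-poor ring should make this lone pair less nucleophilic and nudge the barrier upward, and that the weakly donating methyl group should slightly offset this. For the overall energy, the forecaster reasoned that the tetrazole would gain a new sigma bond and a fused bicyclic pi system. It argued that the product would give up the stability of the free azide group and crowd four lone-pair-bearing nitrogens into one ring. The pyrimidine ring should also give up some of its own character by sharing N8. The forecaster judged that these effects would nearly cancel. It concluded that the ring nitrogen beside the azide carbon should favour the fused form, so the tetrazole should lie below the azide.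

How high is the saddle point between the two structures? The level is ωB97M-V/def2-TZVP//B3LYP-D3(BJ)/def2-SVP in the gas phase and the energies are given in electronic energy, unless something else is named; a barrier is counted from the reactant at its lowest located minimum. For this ring closure, the calculation finds a barrier in electronic energy above the reactant at its lowest located minimum at ωB97M-V/def2-TZVP//B3LYP-D3(BJ)/def2-SVP in the gas phase that comes to 20.6 kcal/mol. The blind forecast of 22.0 kcal/mol for the barrier in electronic energy above the reactant at its lowest located minimum at ωB97M-V/def2-TZVP//B3LYP-D3(BJ)/def2-SVP in the gas phase was 1.4 kcal/mol too high, which counts as a hit.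

The same geometries can be carried to other functionals and basis sets. With the saddle point and the minima on both sides kept as optimised at B3LYP-D3(BJ)/def2-SVP, the barrier in electronic energy above the reactant at its lowest located minimum in the gas phase comes to 20.9 kcal/mol at B3LYP-D3(BJ)/def2-SVP, 20.8 kcal/mol at B3LYP-D3(BJ)/def2-TZVP, 20.3 kcal/mol at PBE0-D3(BJ)/def2-TZVP, 21.6 kcal/mol at ωB97X-D/6-311+G(d,p) and 20.6 kcal/mol at ωB97M-V/def2-TZVP. Each value can then be set against the method that produced the geometries. With the functional unchanged, in electronic energy in the gas phase, the change from B3LYP-D3(BJ)/def2-SVP to B3LYP-D3(BJ)/def2-TZVP//B3LYP-D3(BJ)/def2-SVP moves the barrier, counted from the reactant at its lowest located minimum, by 0.1 kcal/mol, which counts as about the same. Next, in electronic energy in the gas phase, the change from B3LYP-D3(BJ)/def2-SVP to PBE0-D3(BJ)/def2-TZVP//B3LYP-D3(BJ)/def2-SVP moves the barrier, counted from the reactant at its lowest located minimum, by 0.6 kcal/mol, which counts as about the same. Then, in electronic energy in the gas phase, the change from B3LYP-D3(BJ)/def2-SVP to ωB97X-D/6-311+G(d,p)//B3LYP-D3(BJ)/def2-SVP moves the barrier, counted from the reactant at its lowest located minimum, by 0.7 kcal/mol, which counts as about the same.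

The medium is the last thing varied. Going from the gas phase to a conductor-like polarizable continuum model of toluene at B3LYP-D3(BJ)/def2-SVP, in electronic energy, moves the barrier, counted from the reactant at its lowest located minimum, by 0.4 kcal/mol, which counts as about the same, and going from the gas phase to the SMD (solvation model based on density) continuum model of toluene at B3LYP-D3(BJ)/def2-SVP, in electronic energy, lowers the barrier, counted from the reactant at its lowest located minimum, by 1.2 kcal/mol. Going from the gas phase to a conductor-like polarizable continuum model of acetonitrile at B3LYP-D3(BJ)/def2-SVP, in electronic energy, moves the barrier, counted from the reactant at its lowest located minimum, by 0.8 kcal/mol, which counts as about the same, and going from the gas phase to the SMD (solvation model based on density) continuum model of acetonitrile at B3LYP-D3(BJ)/def2-SVP, in electronic energy, lowers the barrier, counted from the reactant at its lowest located minimum, by 1.7 kcal/mol.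

The step ends with a reaction energy in electronic energy between the minima at the two ends of the path at ωB97M-V/def2-TZVP//B3LYP-D3(BJ)/def2-SVP in the gas phase that comes to -0.8 kcal/mol. The same minima show a reaction energy in electronic energy between the minima at the two ends of the path at B3LYP-D3(BJ)/def2-SVP in the gas phase that comes to 4.1 kcal/mol. The calculation gives a reaction energy in electronic energy between the separate, relaxed molecules of the two sides at ωB97M-V/def2-TZVP//B3LYP-D3(BJ)/def2-SVP in the gas phase that comes to -0.8 kcal/mol. The blind forecast of -4.0 kcal/mol for the reaction energy in electronic energy between the separate, relaxed molecules of the two sides at ωB97M-V/def2-TZVP//B3LYP-D3(BJ)/def2-SVP in the gas phase was 3.2 kcal/mol too low.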